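`CCC[C:8](=[CH2:7])[CH2:2][Se@:9](C)=[O:4]>>CCC[C:8]([CH2:7][O:4][Se:9]C)=[CH2:2]`

`CC(C)(C)O[C:8](=[CH2:7])[CH2:2][Se@@:9](C)=[O:4]>>CC(C)(C)O[C:8]([CH2:7][O:4][Se:9]C)=[CH2:2]`

The pair shown is made of two reactions of a single class: each time, from left to right as drawn, a [2,3]-sigmatropic rearrangement of an allylic sulfoxide or selenoxide (the Mislow-Evans type).

One change separates the two structures: the group on C8 is a propyl chain in the propyl member and a tert-butoxy group, joined there through its oxygen, in the tert-butoxy member. On the left-hand side of each reaction stands an allylic selenoxide: C8 is double-bonded to the methylene carbon C7 and singly bonded to the methylene carbon C2, and C2 carries Se9, which holds O4 and a methyl group. On the right-hand side stands an open-chain molecule in which C7 carries O4, and O4 carries Se9 with its methyl group. For both members, the right-hand side has the new bond C7-O4, and C2-Se9 is gone. C7-C8 drops to a single bond, C8-C2 rises to a double bond, and Se9-O4 drops to a single bond. The varied group sits on C8 on both sides. C8 is itself an atom whose bonds change, and it stands next to C7 and C2, the carbons of the bond formed and the bond broken; O4 and Se9 are further off.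

A difference of 1.0 kcal/mol or less is too close to call; above that, the lower reaction energy is the more negative or less positive one; reactants and products keep the structures optimised at B3LYP-D3(BJ)/def2-SVP, where their harmonic frequencies are computed as well; the reaction energies compared come from the single level B3LYP-D3(BJ)/def2-SVP, for the gas phase; a reaction energy is, for both members, the difference between the reactant and the product, each at its lowest located minimum, left-hand side subtracted from right-hand side; the conditions behind a free energy are an ideal gas at 1 atm for each molecule, and 298.15 K.

Taken in electronic energy, the reaction energy is -17.4 kcal/mol in the propyl member's case and -16.8 kcal/mol in the tert-butoxy member's: a difference of 0.6 kcal/mol, too close to call.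

The propyl member's reaction energy in free energy amounts to -17.6 kcal/mol, the tert-butoxy member's to -16.3 kcal/mol; the difference comes to 1.3 kcal/mol, and the lower value belongs to the propyl member.

The difference, the tert-butoxy member's reaction energy less the propyl member's, is what a formal exchange would cost or give: the tert-butoxy member's reaction forwards together with the propyl member's backwards.

As the kind of energy changes, the propyl member's reaction energy shifts by -0.2 kcal/mol, the tert-butoxy member's by +0.5 kcal/mol; the difference reads +0.6 kcal/mol in electronic energy and +1.3 kcal/mol in free energy and so changes by 0.7 kcal/mol.

In this class, where 66 pairs of 59 reactions are counted, one reaction energy shifts by 0.5 kcal/mol and a pair's difference by 0.5 kcal/mol (median sizes); in eight pairs out of ten the difference changes by 0.9 kcal/mol at most; 39 pairs can be ranked in electronic energy, and in free energy the ranking is unchanged in 33, reversed in none and lost, as too close, in 6; the pairs counted for the class include this pair.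

In the case of one more pair from this class, no correction is applied: the difference in electronic energy is taken over in free energy, and eight times out of ten that misses by 0.9 kcal/mol or less; the ranking is kept in 33 of 39 ranked pairs; single reaction energies are shifted no more than differences in this class: 0.5 kcal/mol against 0.5 kcal/mol in the median; whether the harmonic treatment is right in itself, these counts do not say.

The rule, applied to this pair, misses by 0.7 kcal/mol, within the 0.9 kcal/mol allowed; and a ranking is possible in free energy (the propyl member lower) but not in electronic energy.

How often such an estimate holds was counted on some computed cases of the class; for further cases it may hold less often.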